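The bonds to be made and broken are set by the reaction `C[C:7]#[N+:2][CH-:8]/[CH:10]=[C:3](/C1CCCC1)[CH3:6]>>C/[CH:7]=[N:2]/[CH:8]=[CH:10]\[C:3](C1CCCC1)=[CH2:6]`: H6-C7 forms and H6-C6 breaks. As drawn, from left to right, this step is a [1,6] shift of hydrogen from a methyl group, cis to the dipole on the far carbon of the vinyl group, to the nitrile carbon of a C-vinyl nitrile ylide, giving a 2-azatriene. H6 starts on C6, a methyl carbon attached to C3, and ends on C7, the nitrile carbon, which carries the other methyl group. Between these two carbons lies the chain C3, C10, C8, N2, and C3 also bears the cyclopentyl ring. As drawn, C6-C3 rises to a double bond, C10-C8 rises to a double bond, C3-C10 drops to a single bond, and C7-N2 drops from a triple to a double bond. The reactant carries a formal positive charge on N2 and a formal negative charge on C8; the product carries neither.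

The saddle point and the minima on both sides were optimised at B3LYP-D3(BJ)/def2-SVP in the gas phase, and every other level here is a single point on those geometries. How high is the barrier at each level? What reaction energy comes with it? How far does each single point stand from the geometry's own level? Unless something else is named, barriers are counted from the reactant at its lowest located minimum and given in electronic energy, in the gas phase, at B3LYP-D3(BJ)/def2-SVP. Across the six levels, the barrier in electronic energy above the reactant at its lowest located minimum in the gas phase, always with the saddle point and the minima on both sides as optimised at B3LYP-D3(BJ)/def2-SVP, comes to 13.8 kcal/mol at B3LYP-D3(BJ)/def2-SVP, 13.6 kcal/mol at B3LYP-D3(BJ)/6-31G(d), 16.8 kcal/mol at M06-2X/6-311+G(d,p), 17.5 kcal/mol at M06-2X/def2-TZVP, 15.3 kcal/mol at ωB97X-D/6-311+G(d,p) and 14.2 kcal/mol at ωB97X-D/def2-SVP.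

Now the reaction energies. From reactant to product, the step carries a reaction energy that comes to -22.7 kcal/mol in electronic energy between the reactant and the product, each at its lowest located minimum at B3LYP-D3(BJ)/def2-SVP in the gas phase and, as a single point, a reaction energy that comes to -24.1 kcal/mol in electronic energy between the reactant and the product, each at its lowest located minimum at B3LYP-D3(BJ)/6-31G(d)//B3LYP-D3(BJ)/def2-SVP in the gas phase. Two other single points yield a reaction energy that comes to -25.3 kcal/mol in electronic energy between the reactant and the product, each at its lowest located minimum at M06-2X/6-311+G(d,p)//B3LYP-D3(BJ)/def2-SVP in the gas phase and a reaction energy that comes to -24.7 kcal/mol in electronic energy between the reactant and the product, each at its lowest located minimum at M06-2X/def2-TZVP//B3LYP-D3(BJ)/def2-SVP in the gas phase. The remaining two yield a reaction energy that comes to -25.0 kcal/mol in electronic energy between the reactant and the product, each at its lowest located minimum at ωB97X-D/6-311+G(d,p)//B3LYP-D3(BJ)/def2-SVP in the gas phase and a reaction energy that comes to -24.2 kcal/mol in electronic energy between the reactant and the product, each at its lowest located minimum at ωB97X-D/def2-SVP//B3LYP-D3(BJ)/def2-SVP in the gas phase.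

The shifts against the geometry's own level come in the same order of levels. Taking the single points in turn, in electronic energy in the gas phase, the change from B3LYP-D3(BJ)/def2-SVP to B3LYP-D3(BJ)/6-31G(d)//B3LYP-D3(BJ)/def2-SVP moves the barrier, counted from the reactant at its lowest located minimum, by 0.2 kcal/mol: the two values count as about the same. Next, in electronic energy in the gas phase, the change from B3LYP-D3(BJ)/def2-SVP to M06-2X/6-311+G(d,p)//B3LYP-D3(BJ)/def2-SVP raises the barrier, counted from the reactant at its lowest located minimum, by 3.0 kcal/mol. With the triple-zeta partner of that single point in view, in electronic energy in the gas phase, the change from B3LYP-D3(BJ)/def2-SVP to M06-2X/def2-TZVP//B3LYP-D3(BJ)/def2-SVP raises the barrier, counted from the reactant at its lowest located minimum, by 3.7 kcal/mol. Then, in electronic energy in the gas phase, the change from B3LYP-D3(BJ)/def2-SVP to ωB97X-D/6-311+G(d,p)//B3LYP-D3(BJ)/def2-SVP raises the barrier, counted from the reactant at its lowest located minimum, by 1.5 kcal/mol. Finally, in electronic energy in the gas phase, the change from B3LYP-D3(BJ)/def2-SVP to ωB97X-D/def2-SVP//B3LYP-D3(BJ)/def2-SVP moves the barrier, counted from the reactant at its lowest located minimum, by 0.4 kcal/mol: the two values count as about the same.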